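`[CH:9]#[N+:7][CH2-:8].FC[C:3]#[CH:1]`

Reading the drawing first. The fluoromethyl group sits on C3, the internal alkyne carbon, and C1 at the alkyne's end carries only a hydrogen. On the other partner, C8 is a methylene end with a formal negative charge, N7 has the formal positive charge, and C9 is a carbon with one hydrogen, triple-bonded to N7.

As drawn: `[CH:9]#[N+:7][CH2-:8].FC[C:3]#[CH:1]>>FC[C:3]1=[CH:1][CH2:8][N:7]=[CH:9]1`

The step drawn here, read from left to right, is a 1,3-dipolar cycloaddition of a nitrile ylide to an alkyne.

Two bonds form, C9-C3 and C8-C1. The product has a five-membered ring. C3-C1 and N7-C9 are each drawn triple on the left and double on the right.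

The forecaster reasoned that this ylide would be among the most reactive dipoles. A high-lying filled orbital and scant stabilisation to lose should make even an unactivated alkyne react readily. The fluoromethyl group should accelerate the step slightly. For the energy of reaction, the forecaster reasoned that two pi bonds would be traded for two strong carbon-carbon sigma bonds. One of those pi bonds should be the weak partial bonding of a high-energy ylide. The reaction energy should be strongly negative, and the fluoromethyl group should leave it almost unchanged.

Now to the calculation. From here on, energies are given in electronic energy at ωB97M-V/def2-TZVP//B3LYP-D3(BJ)/def2-SVP in the gas phase, unless something else is named, and a barrier is counted from the separated molecules.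

The saddle point comes with a barrier of 5.3 kcal/mol in electronic energy above the separated molecules at ωB97M-V/def2-TZVP//B3LYP-D3(BJ)/def2-SVP in the gas phase. The blind forecast of 7.0 kcal/mol for the barrier in electronic energy above the separated molecules at ωB97M-V/def2-TZVP//B3LYP-D3(BJ)/def2-SVP in the gas phase came out 1.7 kcal/mol too high, which counts as a hit.

Zero-point energy is the first correction, and the step then has a barrier of 6.6 kcal/mol in electronic energy with zero-point energy above the separated molecules at ωB97M-V/def2-TZVP//B3LYP-D3(BJ)/def2-SVP in the gas phase. Going from electronic energy to electronic energy with zero-point energy at B3LYP-D3(BJ)/def2-SVP in the gas phase raises the barrier, counted from the separated molecules, by 1.3 kcal/mol.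

Enthalpy comes next, with a barrier of 6.0 kcal/mol in enthalpy above the separated molecules at ωB97M-V/def2-TZVP//B3LYP-D3(BJ)/def2-SVP in the gas phase. Going from electronic energy to enthalpy at B3LYP-D3(BJ)/def2-SVP in the gas phase moves the barrier, counted from the separated molecules, by 0.7 kcal/mol, which counts as about the same.

Free energy is the next kind, and here the step has a barrier of 17.9 kcal/mol in free energy (harmonic, 1 atm) above the separated molecules at ωB97M-V/def2-TZVP//B3LYP-D3(BJ)/def2-SVP in the gas phase. Going from electronic energy to free energy (harmonic, 1 atm) at B3LYP-D3(BJ)/def2-SVP in the gas phase raises the barrier, counted from the separated molecules, by 12.6 kcal/mol.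

The Grimme treatment of the low modes gives a barrier of 18.0 kcal/mol in free energy (low modes after Grimme, 1 atm) above the separated molecules at ωB97M-V/def2-TZVP//B3LYP-D3(BJ)/def2-SVP in the gas phase. Going from electronic energy to free energy (low modes after Grimme, 1 atm) at B3LYP-D3(BJ)/def2-SVP in the gas phase raises the barrier, counted from the separated molecules, by 12.7 kcal/mol.

The standard state of a free energy is the reference concentration at which every species is counted, and for a dissolved species that is the molar one.

On the molar scale the step has a barrier of 16.0 kcal/mol in free energy (harmonic, 1 M) above the separated molecules at ωB97M-V/def2-TZVP//B3LYP-D3(BJ)/def2-SVP in the gas phase. Going from electronic energy to free energy (harmonic, 1 M) at B3LYP-D3(BJ)/def2-SVP in the gas phase raises the barrier, counted from the separated molecules, by 10.7 kcal/mol.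

The molar standard state and the Grimme low modes give a barrier of 16.2 kcal/mol in free energy (low modes after Grimme, 1 M) above the separated molecules at ωB97M-V/def2-TZVP//B3LYP-D3(BJ)/def2-SVP in the gas phase. Going from electronic energy to free energy (low modes after Grimme, 1 M) at B3LYP-D3(BJ)/def2-SVP in the gas phase raises the barrier, counted from the separated molecules, by 10.9 kcal/mol.

Now where the step leads. The path ends with a reaction energy of -93.4 kcal/mol in electronic energy between the minima at the two ends of the path at ωB97M-V/def2-TZVP//B3LYP-D3(BJ)/def2-SVP in the gas phase. The same pair of minima has a reaction energy of -90.2 kcal/mol in electronic energy between the minima at the two ends of the path at B3LYP-D3(BJ)/def2-SVP in the gas phase. The separated species give a reaction energy of -97.0 kcal/mol in electronic energy between the separate, relaxed molecules of the two sides at ωB97M-V/def2-TZVP//B3LYP-D3(BJ)/def2-SVP in the gas phase. The blind forecast of -66.0 kcal/mol for the reaction energy in electronic energy between the separate, relaxed molecules of the two sides at ωB97M-V/def2-TZVP//B3LYP-D3(BJ)/def2-SVP in the gas phase came out 31.0 kcal/mol too high.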